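For the reaction `C/[CH:2]=[C:4](/C)N.[H]/[N:5]=[C:6](/C)N>>C[C@@:6]1(N)[NH:5][C@:4](C)(N)[C@@H:2]1C`, where on the path does the transition state lie, how high is the barrier, and how do the two new bonds develop along the way?

In `C/[CH:2]=[C:4](/C)N` a double bond joins C2 and C4. C2 carries one methyl group and one hydrogen, and C4 carries one methyl group and one amino group. In `[H]/[N:5]=[C:6](/C)N` a double bond joins N5 and C6. N5 carries one hydrogen, and C6 carries one methyl group and one amino group. C4 and C6 thus bear the same pair of groups, while the atoms that they are to meet, C2 and N5, each bear a hydrogen.

The product `C[C@H:2]1[C@@:4](C)(N)[NH:5][C@@:6]1(C)N` holds a ring of four atoms, three carbons and one nitrogen. Going round it, C2 is bonded to C4, C4 to N5, N5 to C6 and C6 back to C2. Two bonds form, C6-C2 and N5-C4. C4-C2 drops to a single bond, and C6-N5 drops to a single bond. Each ring atom keeps the groups it carried in the reactants.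

The drawn structures leave the energies open. How high is the saddle point, and where does it stand on the path? How many stages does the path have? Unless something else is named, an energy here is an electronic energy at B3LYP-D3(BJ)/def2-SVP in the gas phase, and a barrier is counted from the complex of the two partners. In addition, by bond order is meant the Wiberg bond order in the IAO basis.

The two distances that are to become the new bonds, with their bond orders, are what to look at along the path. 23% into the stretch of the path in which the bonds change, the electronic energy at B3LYP-D3(BJ)/def2-SVP in the gas phase stands at 54.8 kcal/mol above the complex of the two partners; C6-C2 is 2.15 Å long (bond order 0.22), N5-C4 is 2.19 Å long (0.14).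

Next comes the saddle point itself. The transition state lies at 34% of the stretch of the path in which the bonds change, and judged by how far the bond changes have come, the transition state is early. The calculation finds a barrier in electronic energy above the complex of the two partners at B3LYP-D3(BJ)/def2-SVP in the gas phase that comes to 58.3 kcal/mol. Beside it stands a barrier in electronic energy above the complex of the two partners at ωB97M-V/def2-TZVP//B3LYP-D3(BJ)/def2-SVP in the gas phase that comes to 59.9 kcal/mol.

At what point of the stretch does each new bond reach the midpoint of its change? C6-C2 is half changed at 36% of the stretch of the path in which the bonds change, and N5-C4 is half changed at 43% of that stretch. And how many stages are there? The path runs in one stage.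

Past the saddle point, the eye returns to the same pair of distances and their bond orders. 94% into the stretch of the path in which the bonds change, the electronic energy at B3LYP-D3(BJ)/def2-SVP in the gas phase stands at 17.0 kcal/mol above the complex of the two partners; C6-C2 is 1.66 Å long (bond order 0.90), N5-C4 is 1.67 Å long (0.86). At 94% of that stretch the path is not yet at its end: the energy there lies 11.2 kcal/mol above the minimum at the product end of the path. The step has a reaction energy of 5.8 kcal/mol in electronic energy between the minima at the two ends of the path at B3LYP-D3(BJ)/def2-SVP in the gas phase.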